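Notes to self on the ring opening of `CC1=CC[CH2:5][C@H:6]1[OH:1]` to `CC/C=C(/C)C=O`. What the forecaster could see: the two drawn structures, the list of bonds that change, the level and the medium. What it could not see: any energy, any length, any bond order from the calculation.

The structures first. The reactant is a five-membered carbon ring with a hydroxyl group on C6 and a methylene C5 next to it. In the labelled reaction `CC1=CC[CH2:5][C@H:6]1[OH:1]>>C/C(=C/C[CH3:5])[CH:6]=[O:1]`, the ring bond C5-C6 breaks. O1-H1 breaks too. The bond C5-H1 forms, which turns the methylene into the methyl end of an open chain. C6 ends up as the aldehyde carbon. The reacting atoms O1, H1, C5 and C6 make a ring of four atoms at the transition state.

Now the forecast. The forecaster reasoned that a four-atom ring is a poor arrangement for handing a hydrogen over while a carbon-carbon bond is cut. It pictured the hydrogen shared between oxygen and carbon while those two heavy atoms stay close. It thought that the hydrogen would lie off the line that makes either partial bond straight. The barrier was therefore expected to be very high. The forecaster thought that conjugation of the new carbonyl with the alkene would help somewhat, but it judged that help to be secondary. For the geometry, the forecaster expected the hydrogen roughly midway, with both partial bonds stretched. The bond to carbon should be the longer of the two, the forecaster argued, because bonds from carbon to hydrogen are longer by nature and the carbon end would be the weaker partner at that stage. The forecaster judged that bond making and bond breaking would be alike in progress and that the step would not run strongly toward product in energy. It therefore expected a saddle point near the middle of the path.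

Now what the calculation has, starting with geometry. The hydroxyl bond starts out with O1-H1 at 0.97 Å at the reactant end of the path. At the saddle point the optimised structure has O1-H1 at 1.35 Å at the transition state. For this bond, the forecast of 1.30 Å for O1-H1 is 0.05 Å shorter than the calculated value and counts as a hit. The bond to carbon comes next: the same structure shows C5-H1 at 1.41 Å, and the path finishes with C5-H1 at 1.10 Å at the product end of the path. The blind forecast of 1.40 Å for C5-H1 at the transition state is 0.01 Å shorter than the calculated value and counts as a hit. The ring bond goes from C5-C6 at 1.54 Å at the reactant end of the path to C5-C6 at 1.96 Å at the transition state. The saddle point carries a single imaginary frequency of 2043i cm-1, and in that mode C5-H1 makes up 56% of the stretching of the three forming and breaking bonds in the imaginary mode, while O1-H1 makes up 44% of the stretching of the three forming and breaking bonds in the imaginary mode.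

How far has each bond come? A convention to fix beforehand: the bond orders are of Wiberg's kind, in the IAO basis and the charges are IAO charges, at B3LYP-D3(BJ)/def2-SVP. Bond by bond, O1-H1 has made 74% of its change in bond order at the transition state, C5-C6 has made 53% of its change in bond order, and C5-H1 has made 28% of its change in bond order. By this measure bond breaking runs ahead of bond making, against the forecaster's guess that the two would be alike in progress. Over the set, the three forming and breaking bonds have made 52% of their change in bond order on average. As to where the saddle point sits, the blind forecast that the transition state would be central holds: the saddle point is central.

Energies last. The convention for these: barriers are counted from the minimum at the reactant end of the path; unless something else is named they are given in electronic energy, in the gas phase, at ωB97M-V/def2-TZVP//B3LYP-D3(BJ)/def2-SVP. Between the two ends the calculation finds a reaction energy of 7.9 kcal/mol in electronic energy between the minima at the two ends of the path at ωB97M-V/def2-TZVP//B3LYP-D3(BJ)/def2-SVP in the gas phase. The climb to the saddle point comes out as a barrier of 85.6 kcal/mol in electronic energy above the minimum at the reactant end of the path at ωB97M-V/def2-TZVP//B3LYP-D3(BJ)/def2-SVP in the gas phase. On the height, the blind forecast of 68.0 kcal/mol for the barrier in electronic energy above the minimum at the reactant end of the path at ωB97M-V/def2-TZVP//B3LYP-D3(BJ)/def2-SVP in the gas phase lies 17.6 kcal/mol under the calculated value.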